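`CC(C)C/[C:8]([C:1](C)=[O:9])=[C:4](\C)[CH3:6]`

The bonds H6-O9 and H6-C6 are the two to look for in the reaction as drawn: `CC(C)C/[C:8]([C:1](C)=[O:9])=[C:4](\C)[CH3:6]>>CC(C)C/[C:8](=[C:1](\C)[OH:9])[C:4](C)=[CH2:6]`. The step drawn here, read from left to right, is a [1,5] sigmatropic shift of hydrogen from a methyl group, cis to the carbonyl group, to the oxygen of an enone or enal, giving a dienol.

What is the starting molecule? It is the enone `C[C:1](=[O:9])[C:8](CC(C)C)=[C:4](C)[CH3:6]`. C1 carries a methyl group and the carbonyl oxygen O9, and it is joined to C8. C8 bears an isobutyl group and is double-bonded to C4. C4 bears two methyl groups, and C6 is the carbon of one of them.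

What happens at the hydrogen? H6 passes from C6 to O9: H6-C6 breaks and H6-O9 forms.

What happens along the carbon chain between C6 and O9? C6-C4 rises to a double bond and C4-C8 drops to a single bond. C8-C1 rises to a double bond and C1-O9 drops to a single bond.

What comes out? The product is the dienol `[CH2:6]=[C:4](C)/[C:8](CC(C)C)=[C:1](/C)[OH:9]`, with a hydroxyl group on C1 and a methylene end at C6.

The zero of every barrier is the reactant at its lowest located minimum; the barriers told here are electronic energies, all at B3LYP-D3(BJ)/def2-SVP; nothing was optimised in a solvent model: the gas-phase geometries are kept, and the energy in such a model is computed on them as they are. This step has a barrier of 26.6 kcal/mol in the gas phase and one of 27.8 kcal/mol in a conductor-like polarizable continuum model of acetonitrile; that makes a shift of +1.2 kcal/mol. Taking the 169 counted steps of the class together, the shifts centre on a median of +1.1 kcal/mol, with eight of ten inside +0.7 kcal/mol to +1.5 kcal/mol; this step, itself counted, lies within that span. Should a further step of the class come up, add 1.1 kcal/mol to its barrier in the gas phase to estimate the one in the conductor-like model of acetonitrile; that estimate has a margin of 0.4 kcal/mol, the farthest that the span runs from its median; such a margin leaves the continuum model's own error aside. Worked through for this step, 26.6 kcal/mol plus 1.1 kcal/mol equals 27.7 kcal/mol, while the conductor-like model of acetonitrile gives 27.8 kcal/mol; the two lie 0.1 kcal/mol apart, inside the margin; with nothing added the gap would be 1.2 kcal/mol.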